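`[Cl:5][C:2][Cl:7].COC(=O)[C:6]#[C:8]C(F)(F)F`

C2-C6 and C2-C8: those are the two bonds to look for in `[Cl:5][C:2][Cl:7].COC(=O)[C:6]#[C:8]C(F)(F)F>>COC(=O)[C:6]1=[C:8](C(F)(F)F)[C@:2]1([Cl:5])[Cl:7]`. As drawn, from left to right, this step is an addition of a singlet carbene to an alkyne (a cyclopropene forms). What stands on the left? One molecule is dichlorocarbene, whose carbon C2 is bonded to Cl5 and Cl7 and to no other atom. The other is an alkyne, with C6 and C8 joined by the triple bond. What sits on those two carbons? You find the ester group on C6, bonded through its carbonyl carbon, which also carries a methoxy oxygen and a carbonyl oxygen, and you find the trifluoromethyl group on C8. And on the right? There is one molecule, a cyclopropene, and its ring has three atoms. Which bonds are new? C2-C6 forms and C2-C8 forms, and each former alkyne carbon now has C2 as a neighbour. Which bonds are gone? As drawn, no bond breaks. C6-C8 is drawn triple on the left and double on the right. And C2 itself? It now has four bonds, two of them inside the ring. Both levels are run on one set of geometries, from B3LYP-D3(BJ)/def2-SVP; reaction energies are differences between the separate, relaxed molecules of the two sides; all energies are electronic energies in the gas phase. This step's reaction energy reads -68.9 kcal/mol at M06-2X/def2-TZVP and -67.1 kcal/mol at ωB97M-V/def2-TZVP: a shift of +1.8 kcal/mol. Among the 239 steps counted for this class, shifts run from +1.9 kcal/mol to +3.4 kcal/mol in eight cases of ten, with a median of +2.7 kcal/mol; this step is among those counted and lies under that span. With a further step of this class in hand, its reaction energy at M06-2X/def2-TZVP plus 2.7 kcal/mol stands for the one at ωB97M-V/def2-TZVP; 0.8 kcal/mol is the margin, as far as that span reaches from the median; it is the shift's spread that the margin measures: how near either level comes to the true value is another matter. Applied to this step, the rule turns -68.9 kcal/mol into -66.2 kcal/mol (plus 2.7 kcal/mol), where ωB97M-V/def2-TZVP gives -67.1 kcal/mol, a gap of 0.9 kcal/mol, outside the margin.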